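`C/[CH:5]=[N+:9](/C)[O-:3].C[C:4](CO)=[CH2:2]>>C[C@H:5]1[N:9](C)[O:3][CH2:2][C@:4]1(C)CO`

`C/[CH:5]=[N+:9](/C)[O-:3].CO[C:4](C)=[CH2:2]>>CO[C@@:4]1(C)[C@H:5](C)[N:9](C)[O:3][CH2:2]1`

The two reactions shown share their class: either one, taken from left to right as drawn, is a 1,3-dipolar cycloaddition of a nitrone to an alkene.

The single change between the two structures lies on C4 of the alkene: the hydroxymethyl member carries a hydroxymethyl group there, the methoxy member a methoxy group. In the hydroxymethyl member the group is bound to C4 through its methylene carbon, which bears the hydroxyl oxygen; in the methoxy member its oxygen is bound to C4 directly. On the left-hand side of each reaction stand two molecules. One is the nitrone, with a double bond between C5 and N9, a formal positive charge on N9 and a formal negative charge on O3. The other is the alkene, with a double bond between C4 and C2; C2 is its methylene end. On the right-hand side stands one molecule, a five-membered ring running through C5, N9, O3, C2 and C4. Two bonds stand there that the left-hand side lacks: C5-C4 and O3-C2. C5-N9 drops to a single bond, C4-C2 drops to a single bond, and the formal charges on N9 and O3 are gone. On both sides the changed group sits directly on an atom whose bonds change: on the left on the alkene carbon C4, on the right on the ring carbon C4, next to C5 and C2.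

Either member's reaction energy is a difference between the separate, relaxed molecules of the two sides: right-hand side less left-hand side; neither kind of energy has structures of its own: structures and harmonic frequencies are those of B3LYP-D3(BJ)/def2-SVP; only the kind of energy changes; level and medium stay B3LYP-D3(BJ)/def2-SVP and the gas phase; two reaction energies within 1.0 kcal/mol of each other are too close to call; otherwise the more negative one is named as the lower; the conditions behind a free energy are an ideal gas at 1 atm for each molecule, and 298.15 K; a product that is one molecule has less free motion than the two reactants had, and only the free energy counts that loss of entropy.

In electronic energy the hydroxymethyl member shows a reaction energy of -26.9 kcal/mol, the methoxy member one of -20.2 kcal/mol: a difference of 6.7 kcal/mol, and the hydroxymethyl member lies lower.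

In free energy, -8.1 kcal/mol is computed as the reaction energy of the hydroxymethyl member, -2.3 kcal/mol as that of the methoxy member, so that the hydroxymethyl member lies 5.8 kcal/mol lower.

The difference, the methoxy member's reaction energy less the hydroxymethyl member's, is itself a reaction energy: that of a formal exchange, the methoxy member's reaction run forwards and the hydroxymethyl member's run backwards.

As the kind of energy changes, the hydroxymethyl member's reaction energy shifts by +18.8 kcal/mol, the methoxy member's by +17.9 kcal/mol; that takes the difference from +6.7 kcal/mol to +5.8 kcal/mol: a change of 0.9 kcal/mol.

In this class, where 542 pairs of 654 reactions are counted, this change of the kind of energy shifts a reaction energy by 17.4 kcal/mol and the difference within a pair by 0.5 kcal/mol, median sizes; in eight pairs out of ten the difference changes by at most 1.0 kcal/mol; of 389 pairs with a lower member in electronic energy, that member is still the lower in free energy in 361, the other one in none, and the call is too close in 28; the pairs counted for the class include this pair.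

For one more pair from the class, carry the difference in electronic energy over unchanged; eight times out of ten the difference in free energy lies within 1.0 kcal/mol of that; in 361 of the 389 ranked pairs the lower member stays the same; one reaction energy alone shifts by 17.4 kcal/mol in the median, at least double the 0.5 kcal/mol of a difference; the accuracy of the harmonic treatment is not what these counts test.

Held against that rule, this pair's difference changes by 0.9 kcal/mol, within the rule's 1.0 kcal/mol; in electronic energy as in free energy, the lower reaction energy belongs to the hydroxymethyl member.

How often such an estimate holds was counted on some computed cases of the class; for further cases it may hold less often.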